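Bonds to make in `COC(=O)[CH:8]=[N+:7]=[N-:1].c1ccc(N=[C:4]=[S:5])cc1>>COC(=O)[C@@H:8]1[N:7]=[N:1][S:5]/[C:4]1=N\c1ccccc1`: C8-C4 forms and N1-S5 forms. Nothing breaks outright. C8-N7 drops to a single bond. C4-S5 drops to a single bond as well. C8, N7, N1, S5 and C4 end up in a ring of five atoms, with the ester group on C8 and the nitrogen carrying the phenyl ring double-bonded to C4.

As drawn, from left to right, this step is a 1,3-dipolar cycloaddition of a diazo compound to an isothiocyanate.

Open points for my notes: how high is the saddle point between these two ends? And which number do I call the barrier, once the kind of energy and the zero are chosen?

Baseline: the level here is ωB97M-V/def2-TZVP//B3LYP-D3(BJ)/def2-SVP in the gas phase and the kind of energy electronic energy, save where another is named; a barrier is measured from the separated molecules. On that footing the saddle point sits at a 21.4 kcal/mol barrier above the separated molecules, in electronic energy at ωB97M-V/def2-TZVP//B3LYP-D3(BJ)/def2-SVP in the gas phase.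

Now the kinds of energy, one at a time, starting from that bare electronic value. Zero-point energy is the vibrational energy that a molecule keeps even in its lowest vibrational state. With that term included, the saddle point stands at a 21.9 kcal/mol barrier above the separated molecules, in electronic energy with zero-point energy at ωB97M-V/def2-TZVP//B3LYP-D3(BJ)/def2-SVP in the gas phase. Enthalpy is next, with a 21.7 kcal/mol barrier above the separated molecules, in enthalpy at ωB97M-V/def2-TZVP//B3LYP-D3(BJ)/def2-SVP in the gas phase. Free energy comes after that, and the harmonic treatment gives a 34.4 kcal/mol barrier above the separated molecules, in free energy (harmonic, 1 atm) at ωB97M-V/def2-TZVP//B3LYP-D3(BJ)/def2-SVP in the gas phase. One cross-check goes beside it: going from electronic energy to free energy (harmonic, 1 atm) at B3LYP-D3(BJ)/def2-SVP in the gas phase raises the barrier, counted from the separated molecules, by 13.0 kcal/mol. Treating the low modes after Grimme gives a 35.7 kcal/mol barrier above the separated molecules, in free energy (low modes after Grimme, 1 atm) at ωB97M-V/def2-TZVP//B3LYP-D3(BJ)/def2-SVP in the gas phase. Then the standard state: the harmonic treatment comes to a 32.5 kcal/mol barrier above the separated molecules, in free energy (harmonic, 1 M) at ωB97M-V/def2-TZVP//B3LYP-D3(BJ)/def2-SVP in the gas phase, and the Grimme treatment comes to a 33.8 kcal/mol barrier above the separated molecules, in free energy (low modes after Grimme, 1 M) at ωB97M-V/def2-TZVP//B3LYP-D3(BJ)/def2-SVP in the gas phase.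

Next question: where does the count start? Two partners offer two zeros, the separated molecules and the complex that they form. From the complex, the calculation has a 27.6 kcal/mol barrier above the complex of the two partners, in electronic energy at ωB97M-V/def2-TZVP//B3LYP-D3(BJ)/def2-SVP in the gas phase. The same zero in free energy, low modes after Grimme, carries a 28.5 kcal/mol barrier above the complex of the two partners, in free energy (low modes after Grimme, 1 atm) at ωB97M-V/def2-TZVP//B3LYP-D3(BJ)/def2-SVP in the gas phase.

A note on the gap between the two zeros: counted from the complex of the two partners the barrier in electronic energy at B3LYP-D3(BJ)/def2-SVP in the gas phase is 8.8 kcal/mol higher than counted from the separated molecules. One caution: in a basis of this size each partner borrows the other's basis functions once the two are close, which lowers the complex and the transition state by a few kcal/mol against the separated molecules (basis-set superposition).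

Where does the step lead? The step has a -1.7 kcal/mol reaction energy between the minima at the two ends of the path, in electronic energy at ωB97M-V/def2-TZVP//B3LYP-D3(BJ)/def2-SVP in the gas phase. The path has a 7.4 kcal/mol reaction energy between the minima at the two ends of the path, in electronic energy at B3LYP-D3(BJ)/def2-SVP in the gas phase.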